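`Br[C:4]([CH:3]=[CH2:2])=[CH2:7].CC[CH:5]=[O:8]>>CC[C@@H:5]1[CH2:2][CH:3]=[C:4](Br)[CH2:7][O:8]1`

`Br[C:4]([CH:3]=[CH2:2])=[CH2:7].C1CC1[CH:5]=[O:8]>>Br[C:4]1=[CH:3][CH2:2][C@H:5](C2CC2)[O:8][CH2:7]1`

Each of the two reactions drawn here, read from left to right, is a hetero-Diels-Alder reaction of a diene with a heterodienophile.

The single change between the two structures lies on C5, the carbonyl carbon of the aldehyde: the ethyl member carries an ethyl group there and is propanal, while the cyclopropyl member carries a cyclopropyl group and is cyclopropanecarbaldehyde. The diene is the same molecule in both members, a butadiene with a bromine atom on C4. Its carbon chain runs C2, C3, C4, C7, with double bonds C2-C3 and C4-C7 and a single bond C3-C4. In both reactions two bonds form, C2-C5 and C7-O8, which join the two ends of the diene to the carbon and the oxygen of the carbonyl group. No bond breaks. C2-C3 drops to a single bond, as do C4-C7 and C5-O8, and C3-C4 rises to a double bond. The group that differs stands directly on C5, an atom that gains a bond. Each product is a dihydropyran, a six-membered ring of C2, C3, C4, C7, O8 and C5. It keeps the bromine on C4, now at the C3-C4 double bond, and bears on C5 the ethyl group in the ethyl member and the cyclopropyl group in the cyclopropyl member.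

At 1.0 kcal/mol or less a gap counts as too close to call; the zero of both barriers is the separated molecules; the barriers are told in electronic energy, all of them at B3LYP-D3(BJ)/def2-SVP; the energies in both media rest on the geometries optimised in the gas phase.

In the gas phase, the ethyl member has a barrier of 22.8 kcal/mol and the cyclopropyl member one of 24.4 kcal/mol; between the two lies a gap of 1.6 kcal/mol, the ethyl member being the lower.

The ethyl member comes to a barrier of 24.3 kcal/mol in a conductor-like polarizable continuum model of acetonitrile, the cyclopropyl member to one of 25.5 kcal/mol; the gap is 1.2 kcal/mol, and the lower barrier is the ethyl member's.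

The ethyl member's barrier moves by +1.5 kcal/mol from the gas phase to the conductor-like model of acetonitrile, the cyclopropyl member's by +1.1 kcal/mol; taken as the cyclopropyl member's barrier less the ethyl member's, the gap is +1.6 kcal/mol in the gas phase and +1.2 kcal/mol in the conductor-like model of acetonitrile, a move of 0.4 kcal/mol.

Taking the counted pairs of the class together, 501 pairs of 513 reactions, a single barrier moves by a median of 0.9 kcal/mol, the gap of a pair by a median of 0.6 kcal/mol, signs left aside; eight of ten gaps keep within 1.3 kcal/mol; of the 350 pairs whose gap is called in the gas phase, the order is kept in the conductor-like model of acetonitrile by 322, turned round by none and too close to call for 28; this pair is among those counted.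

Where a further pair of the class comes in, what the gap is in the gas phase serves as the estimate in the conductor-like model of acetonitrile, and 1.3 kcal/mol is what eight of ten keep within; against a gap's 0.6 kcal/mol, a barrier's own median move is 0.9 kcal/mol: more, but not twice as much; these numbers are on the change of medium alone, not on how true the continuum model is.

Worked on this pair: a move of 0.4 kcal/mol, within the 1.3 kcal/mol that eight of ten keep; the ethyl member has the lower barrier in the gas phase and in the conductor-like model of acetonitrile alike: the order holds.

How often such an estimate holds was counted on some computed cases of the class; for further cases it may hold less often.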